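I have the step in front of me: `[N-:7]=[N+:3]=[O:4].CC(=O)OC[C:5]1=[CH:9]CCCC1>>CC(=O)OC[C@@:5]12CCCC[C@@H:9]1[N:7]=[N:3][O:4]2`. The forecaster thought of the small molecule on the left as a weak and unreactive dipole. It reasoned that this linear molecule would resist bending.

The step drawn here, read from left to right, is a 1,3-dipolar cycloaddition of nitrous oxide to an alkene. Partner A is `[N-:7]=[N+:3]=[O:4]`, which bears N3, O4 and N7, and partner B is `CC(=O)OC[C:5]1=[CH:9]CCCC1`, which bears C5 and C9.

I read the drawing before going on. C5 carries the side chain with the ester group, and C9 carries a hydrogen. Both atoms sit in the six-membered ring. Two bonds form: O4-C5 and N7-C9. A ring of five atoms closes through N7, N3, O4, C5 and C9. C5-C9 drops to a single bond, and O4-N3 drops to a single bond as well. That much I can commit to from the structures alone.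

Back to the forecaster. Bending partner A into the shape needed for ring closure was expected to cost energy. The forecaster concluded that the barrier would reflect this poor dipole. The forecaster argued that the electrophilic end N7 would lead the attack on the less substituted carbon C9. It expected the poorer end O4 to reach toward the more substituted carbon C5 across a longer gap. The forecaster reasoned that both forming bonds would still be long and the dipole only partly bent. It concluded from this that the transition state would be central.

Now I open the calculation. The path runs in one stage. The saddle point carries a single imaginary frequency of 446i cm-1. Of the stretching of the two forming bonds in the imaginary mode, N7-C9 makes up 59%.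

I begin with the contact at oxygen. The path ends with an O4-C5 distance of 1.44 Å at the product end of the path, and the optimised saddle point has an O4-C5 distance of 2.10 Å at the transition state. The forecast of 2.40 Å for O4-C5 turned out 0.30 Å too long.

The nitrogen end comes next. Its product geometry has an N7-C9 distance of 1.48 Å at the product end of the path, and the computed saddle point has an N7-C9 distance of 2.00 Å at the transition state. The forecast of 2.10 Å for N7-C9 turned out 0.10 Å too long, which counts as a hit.

Lengths done, I want bond orders. By bond order is meant the Wiberg bond order in the IAO basis, by charge the IAO charge, at B3LYP-D3(BJ)/def2-SVP. The two new bonds show an O4-C5 bond order of 0.31 at the transition state and an N7-C9 bond order of 0.45. I check the bonds of the reactants at that same point. There I find an O4-N3 bond order of 1.37 at the transition state, a C5-C9 bond order of 1.41 and an N7-N3 bond order of 2.08. I turn these orders into progress. O4-C5 has covered 34% of the way to its product bond order, and N7-C9 has covered 47% of the way to its product bond order. On average the two forming bonds stand at 40% of their change in bond order, and the calculation adds a synchronicity of 0.83 at the transition state.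

That brings me to the position of the saddle point along the path. The blind forecast that the transition state would be central holds: the transition state is central.

Energy remains, and I fix the convention before any figure. Unless the sentence names something else, read every energy as electronic energy at ωB97M-V/def2-TZVP on geometries from B3LYP-D3(BJ)/def2-SVP in the gas phase and every barrier as measured from the separated molecules. I start with the whole step, which has a reaction energy that comes to -12.3 kcal/mol in electronic energy between the separate, relaxed molecules of the two sides at ωB97M-V/def2-TZVP//B3LYP-D3(BJ)/def2-SVP in the gas phase. I then price the two partners one by one. Partner A comes with an electronic distortion energy of partner A of 36.8 kcal/mol at B3LYP-D3(BJ)/def2-SVP in the gas phase. Partner B comes with an electronic distortion energy of partner B of 10.2 kcal/mol at B3LYP-D3(BJ)/def2-SVP in the gas phase. Their contact brings an electronic interaction energy of -23.8 kcal/mol between the two distorted partners at the transition state at B3LYP-D3(BJ)/def2-SVP in the gas phase.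

Last comes the climb itself. The geometry method alone yields a barrier of 23.3 kcal/mol in electronic energy above the separated molecules at B3LYP-D3(BJ)/def2-SVP in the gas phase. The figure I commit to is a barrier of 29.1 kcal/mol in electronic energy above the separated molecules at ωB97M-V/def2-TZVP//B3LYP-D3(BJ)/def2-SVP in the gas phase. The blind forecast of 27.0 kcal/mol for the barrier in electronic energy above the separated molecules at ωB97M-V/def2-TZVP//B3LYP-D3(BJ)/def2-SVP in the gas phase turned out 2.1 kcal/mol too low.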